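The bonds that have to change can be read from the reaction as drawn, `O=[c:6]1[o:9][c:2](-c2ccc(-c3cccc(Cl)c3)s2)[n:3][s:7]1>>O=[C:6]=[O:9].Clc1cccc(-c2ccc([C:2]#[N+:3][S-:7])s2)c1`. C2-O9 breaks and S7-C6 breaks. Nothing joins two atoms that were unbonded in the ring. C2-N3 rises to a triple bond as drawn, and C6-O9 rises to a double bond.

What does the starting ring hold? The reactant, `O=[c:6]1[o:9][c:2](-c2ccc(-c3cccc(Cl)c3)s2)[n:3][s:7]1`, contains a five-membered ring with a carbonyl carbon, a second carbon, and one atom each of oxygen, nitrogen and sulfur. C6 carries the exocyclic oxygen and is bonded to O9 and S7. O9 is bonded to C2, C2 to N3, and N3 to S7. C2 also carries a thiophene ring through the carbon next to the thiophene sulfur, and the other carbon next to that sulfur bears a phenyl ring with chlorine in the meta position.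

What do the two cuts leave? Breaking two bonds of one ring gives two fragments. One holds C6, O9 and the exocyclic oxygen, and it is carbon dioxide, `O=C=O`. The other holds C2, N3 and S7 with the whole aryl substituent, and it is `[S-][N+]#Cc1ccc(-c2cccc(Cl)c2)s1`.

How does the bonding at each atom differ between the two sides? C2 has O9, N3 and a thiophene carbon as neighbours on the left, and N3 and the thiophene carbon on the right. C6 has S7 and two oxygens as neighbours on the left, and the two oxygens on the right. O9 is bonded to two atoms on the left and to C6 alone on the right. S7 is bonded to two atoms on the left and to N3 alone on the right. The reactant is drawn with no formal charges, while the second product has a formal negative charge on S7 and a formal positive charge on N3.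

What stays in place? The nitrogen-sulfur bond stands in both structures, and the thiophene and chlorophenyl rings appear unchanged on both sides. One saddle point on the path separates the ring from the two fragments.

Energies are electronic, at B3LYP-D3(BJ)/def2-SVP; the barrier is counted from the minimum at the reactant end of the path; each number in a solvent rests on single points at the gas-phase geometries and is set against the gas phase; 0.5 kcal/mol or less counts as about the same. For this step the calculation finds a barrier of 34.0 kcal/mol in the gas phase. With the conductor-like model, acetonitrile lowers the barrier by 1.0 kcal/mol; toluene lowers it by 0.5 kcal/mol: the second counts as about the same as in the gas phase. With SMD, acetonitrile lowers the barrier by 1.0 kcal/mol; toluene lowers it by 0.7 kcal/mol. Which of the two continuum models is used, the conductor-like one or SMD, moves the barrier by no more than 0.5 kcal/mol for either solvent.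

The charges are IAO charges. The labelled atoms are the ring atoms as drawn, C2, N3, S7, C6 and O9; at them C2-O9 and S7-C6 break, C2-N3 rises to a triple bond and C6-O9 rises to a double bond. Signs aside, the labelled atoms bear 0.20 e less charge at the transition state than at the reactant end of the path. Take 100 steps computed alike whose labelled atoms bear over 0.10 e less charge, signs aside, at the transition state: acetonitrile in the conductor-like model lowers the barrier in 31 of them, leaves it about the same in 35 and raises it in 34; this step is among the 31 with the lower barrier; in SMD acetonitrile lowers this step's barrier. B3LYP-D3(BJ)/def2-SVP puts this step's gas-phase barrier too low: on the same geometries ωB97M-V/def2-TZVP gives 42.3 kcal/mol.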